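`FC(F)C[C:9](=[O:6])[CH2:8][SiH3:2]`

Notes to self, for later. Start with the drawing. The left side is a ketone: C9 is the carbonyl carbon, doubly bonded to O6, and it has two carbon neighbours. One neighbour is C8, a methylene carbon that carries Si2, and Si2 in turn carries three hydrogens. The other neighbour is a plain methylene, which leads on to a carbon with two fluorines and one hydrogen. Neither fluorine sits on a reacting atom.

The reaction as drawn: `FC(F)C[C:9](=[O:6])[CH2:8][SiH3:2]>>FC(F)C[C:9]([O:6][SiH3:2])=[CH2:8]`

As drawn, from left to right, this step is a 1,3-shift of a silyl group from carbon to oxygen.

Reading the two sides against each other, Si2-O6 forms and Si2-C8 breaks. In the drawing, C8-C9 rises to a double bond and C9-O6 drops to a single bond. On the left, the chain runs Si2, C8, C9, O6, so Si2 and O6 are the two ends of a chain of four atoms. Of the reacting atoms, Si2 is bonded to C8 alone on the left side and to O6 alone on the right side. C9 keeps all three of its neighbours: C8, O6 and the plain methylene. C8 keeps its two hydrogens and stands on the right as a methylene end.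

Two conventions for what comes next. Bond orders are Wiberg bond orders in the IAO basis and charges are IAO charges. Unless something else is named, an energy here is an electronic energy at B3LYP-D3(BJ)/def2-SVP in the gas phase, and a barrier is counted from the minimum at the reactant end of the path.

Now the path, starting from the reactant end. Keep an eye on Si2 and its two bonds, Si2-O6 and Si2-C8. 50% into the stretch of the path in which the bonds change, the electronic energy at B3LYP-D3(BJ)/def2-SVP in the gas phase stands at 29.6 kcal/mol above the minimum at the reactant end of the path; Si2-O6 is 2.02 Å long (bond order 0.32), Si2-C8 is 2.16 Å long (0.57).

Where does the transition state lie? The transition state comes at 60% of the stretch of the path in which the bonds change.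

How high does it stand? The saddle point carries a barrier of 31.7 kcal/mol in electronic energy above the minimum at the reactant end of the path at B3LYP-D3(BJ)/def2-SVP in the gas phase. Beside it stands a barrier of 27.6 kcal/mol in electronic energy above the minimum at the reactant end of the path at ωB97M-V/def2-TZVP//B3LYP-D3(BJ)/def2-SVP in the gas phase.

Does the transition state count as early, central or late? Judged by how far the bond changes have come at the transition state, 55% on average (under 40% early, over 60% late), the transition state is central; the per cent of the stretch says where it lies on the way, which is another measure. The path runs in one stage.

Now Si2-O6 and Si2-C8 again. 97% into the stretch of the path in which the bonds change, the electronic energy at B3LYP-D3(BJ)/def2-SVP in the gas phase stands at 9.6 kcal/mol above the minimum at the reactant end of the path; Si2-O6 is 1.74 Å long (bond order 0.72), Si2-C8 is 2.67 Å long (0.05). The point at 97% of that stretch is not the path's end: its energy stands 16.2 kcal/mol above the minimum at the product end of the path. The step has a reaction energy in electronic energy between the minima at the two ends of the path at B3LYP-D3(BJ)/def2-SVP in the gas phase that comes to -6.6 kcal/mol.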